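Student: I keep seeing several barriers quoted for one saddle point, so which number is the barrier of this step?

Tutor: Begin with the bonds that have to be made in `C/[C:3](C1OCCO1)=[S+:5]\[O-:1].CO[C:4]#[CH:2]>>CO[C:4]1=[CH:2][O:1][S:5][C@:3]1(C)C1OCCO1`: C3-C4 forms and O1-C2 forms, and as drawn no bond is broken. C3-S5 drops to a single bond, and the triple bond C4-C2 ends up as a double bond. Now read the partners. C3 carries the methyl group and the ring with two oxygens, C4 carries the methoxy group, C2 carries a hydrogen, and O1 is bonded to S5. The product holds a new five-membered ring, made of O1, S5, C3, C4 and C2.

As drawn, from left to right, this step is a 1,3-dipolar cycloaddition of a sulfine (a thiocarbonyl oxide) to an alkyne.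

This sulfine has two forms, and this step starts from the one with the larger group on carbon across from the oxygen; its barrier and reaction energy count from that form alone.

That leaves two questions for us. How high is the saddle point on the way to that ring? And what becomes of that height when we change the kind of energy we count in?

We need a convention to start from: unless something else is named, barriers are counted from the separated molecules and given in electronic energy, in the gas phase, at ωB97M-V/def2-TZVP//B3LYP-D3(BJ)/def2-SVP. On that footing the calculation finds a 24.3 kcal/mol barrier at ωB97M-V/def2-TZVP//B3LYP-D3(BJ)/def2-SVP in the gas phase, in electronic energy, above the separated molecules. This is the bare number, and every other one we meet belongs to the very same saddle point.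

Take the zero-point energy next, which brings us to a 25.4 kcal/mol barrier at ωB97M-V/def2-TZVP//B3LYP-D3(BJ)/def2-SVP in the gas phase, in electronic energy with zero-point energy, above the separated molecules. As a shift on its own, going from electronic energy to electronic energy with zero-point energy at B3LYP-D3(BJ)/def2-SVP in the gas phase raises the barrier, counted from the separated molecules, by 1.1 kcal/mol.

Enthalpy is the following stop. Here the barrier stands at a 24.7 kcal/mol barrier at ωB97M-V/def2-TZVP//B3LYP-D3(BJ)/def2-SVP in the gas phase, in enthalpy, above the separated molecules.

Now your several numbers really start to appear. With the harmonic treatment and a pressure standard state, the computed value is a 38.5 kcal/mol barrier at ωB97M-V/def2-TZVP//B3LYP-D3(BJ)/def2-SVP in the gas phase, in free energy (harmonic, 1 atm), above the separated molecules. Seen as a shift, going from electronic energy to free energy (harmonic, 1 atm) at B3LYP-D3(BJ)/def2-SVP in the gas phase raises the barrier, counted from the separated molecules, by 14.2 kcal/mol.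

What happens when the low modes are handled differently? Treating them after Grimme, with that same standard state, we arrive at a 39.0 kcal/mol barrier at ωB97M-V/def2-TZVP//B3LYP-D3(BJ)/def2-SVP in the gas phase, in free energy (low modes after Grimme, 1 atm), above the separated molecules.

One choice remains. The standard state of a free energy for dissolved molecules is the reference concentration at which each species is counted, a fixed molarity in place of a fixed pressure. With the harmonic treatment on that molar footing, the saddle point stands at a 36.6 kcal/mol barrier at ωB97M-V/def2-TZVP//B3LYP-D3(BJ)/def2-SVP in the gas phase, in free energy (harmonic, 1 M), above the separated molecules. With the low modes after Grimme, the calculation reaches a 37.1 kcal/mol barrier at ωB97M-V/def2-TZVP//B3LYP-D3(BJ)/def2-SVP in the gas phase, in free energy (low modes after Grimme, 1 M), above the separated molecules.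

So each barrier has to be quoted with its kind of energy and its standard state attached. Last, consider where the step leads, which is the ring we drew.

The step has a reaction energy of -50.9 kcal/mol at ωB97M-V/def2-TZVP//B3LYP-D3(BJ)/def2-SVP in the gas phase, in electronic energy, between the minima at the two ends of the path.

The geometry level shows a reaction energy of -59.0 kcal/mol at B3LYP-D3(BJ)/def2-SVP in the gas phase, in electronic energy, between the minima at the two ends of the path.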